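`COC(=O)[C:2]1=[C:4](c2ccccc2F)[N:7](C)[C:1](=[O:6])[C:9]1=[O:8]>>COC(=O)[C:2](/[C:4](c1ccccc1F)=[N:7]/C)=[C:9]=[O:8].[C-:1]#[O+:6]`

`COC(=O)[C:2]1=[C:4](C2CC2)[N:7](C)[C:1](=[O:6])[C:9]1=[O:8]>>COC(=O)[C:2](/[C:4](C1CC1)=[N:7]/C)=[C:9]=[O:8].[C-:1]#[O+:6]`

The two reactions drawn here belong to one class: read from left to right, each is a loss of carbon monoxide from a pyrrole-2,3-dione to an imidoylketene.

One change separates the two structures: the 2-fluorophenyl member carries a 2-fluorophenyl ring on C4, and the cyclopropyl member carries a cyclopropyl ring on that same atom. In the 2-fluorophenyl group, the fluorine stands on the ring carbon next to the one bonded to C4. The rest of the drawing is shared. Each reactant has a five-membered ring holding one nitrogen. Going round it: C2, C4, N7, C1, C9. C2 and C4 are joined by a double bond. C2 carries the methyl ester group and N7 carries a methyl group. C1 is the amide carbonyl carbon, double-bonded to O6; C9 is the ketone carbonyl carbon, double-bonded to O8; C1-C9 joins them directly.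

For both members two bonds break, N7-C1 and C1-C9, and the drawing shows no new bond between atoms that were unbonded. C1 leaves the ring with O6 as carbon monoxide, C1-O6 rising to a triple bond, and the remaining chain is open. N7-C4 rises to a double bond, giving an imine. C2-C4 drops to a single bond. C9-C2 rises to a double bond, giving a ketene unit of C2, C9 and O8, with the ester group still on C2.

The changed group sits on C4. No bond to C4 forms or breaks, and C4 is the neighbour of N7, where N7-C1 breaks.

Besides carbon monoxide, the 2-fluorophenyl member gives `C/N=C(/C(=C=O)C(=O)OC)c1ccccc1F` and the cyclopropyl member gives `C/N=C(/C(=C=O)C(=O)OC)C1CC1`.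

Gaps of 1.0 kcal/mol or less are left uncalled; the geometries come from B3LYP-D3(BJ)/def2-SVP for both kinds of energy, the harmonic frequencies from the same level; every barrier below is computed at B3LYP-D3(BJ)/def2-SVP in the gas phase; a barrier means, for both members, the height above the reactant at its lowest located minimum; the free energies are for 298.15 K, each molecule taken as an ideal gas at 1 atm.

The 2-fluorophenyl member comes to a barrier of 45.4 kcal/mol in electronic energy, the cyclopropyl member to one of 46.7 kcal/mol: the 2-fluorophenyl member has the lower barrier, by 1.3 kcal/mol.

The barriers in free energy are 41.1 kcal/mol for the 2-fluorophenyl member and 42.3 kcal/mol for the cyclopropyl member: the two lie 1.2 kcal/mol apart, and the 2-fluorophenyl member has the lower barrier.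

Between electronic energy and free energy the two barriers move by -4.3 kcal/mol (the 2-fluorophenyl member) and -4.4 kcal/mol (the cyclopropyl member); the gap, the cyclopropyl member's barrier less the 2-fluorophenyl member's, goes from +1.3 kcal/mol to +1.2 kcal/mol: a move of 0.1 kcal/mol.

For the 218 pairs counted in this class, which 155 reactions make up, a barrier's move has a median size of 4.6 kcal/mol, a gap's move one of 0.3 kcal/mol, and eight of ten gaps move by no more than 0.7 kcal/mol; of the 152 pairs whose gap is called in electronic energy, the order in free energy is the same in 146, the reverse in none and too close to call in 6; the count takes in this pair too.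

Turning to a further pair of the class, the gap in free energy is usually found within 0.7 kcal/mol of the gap in electronic energy; the barriers themselves move at least twice as far: 4.6 kcal/mol in the median against 0.3 kcal/mol; what is counted is what the change of the kind of energy does to a pair's gap, not the error of the harmonic treatment.

Worked on this pair: a move of 0.1 kcal/mol, within the allowance of 0.7 kcal/mol; and the order stands: the lower barrier is the 2-fluorophenyl member's in electronic energy and in free energy.

How often such an estimate holds was counted on some computed cases of the class; for further cases it may hold less often.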